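Molecule A, `C1C(=C[C@@H]2[C@H]1[CH2:6][N:4]([C:7](=[O:1])/[CH:3]=[CH:5]/c1cc3c(NC(OC3)=O)nc1)[CH2:2]2)c1cscc1`, starts from a pyridine fused to a cyclic carbamate; from the pyridine an alkene link, C5-C3, runs to the carbonyl carbon C7, and N4 sits in a pyrrolidine fused to a cyclopentene that carries a thiophene. Molecule B, `c12c(cc(C(=O)N)cc2)nc([nH]1)-c1ccc(cc1)OC[C@H]1CC[CH2:9][N:11]([C:10](C)=[O:12])[CH2:8]1`, starts from a benzimidazole bearing a primary carboxamide; the benzimidazole is joined to a benzene ring, and an ether oxygen on the opposite ring position leads through a methylene group to a piperidine, with an acetyl group on N11. The neural network potential OrbMol v2 produced coordinates and energies. Now the moving parts: C7-N4 in molecule A, C10-N11 in molecule B. The step, each time, is a turn around the bond from carbon to nitrogen of a tertiary amide. In both drawings a carbonyl sits on a ring nitrogen, and that nitrogen holds two ring methylene groups: C2 and C6 on N4, C8 and C9 on N11. At the carbonyl carbon they part ways: C7 carries the alkene carbon C3, while C10 carries a methyl group. The rings part ways too, with N4 in a pyrrolidine and N11 in a piperidine. C2 and C6 each lead to a ring-fusion carbon, whereas only C8 lies beside the ring carbon with the side chain. These molecules differ in more than the groups beside the axis. Molecule A first, watching which methylene group faces the oxygen. The side of O1 of molecule A is held by C6 in the first minimum and by C2 in the second minimum. The scale is gas-phase electronic energy, from the first minimum. The computation yields a barrier of 11.5 kcal/mol for molecule A. Each barrier comes from one starting conformer only. The step of molecule A ends 1.1 kcal/mol above its start, leaving 10.4 kcal/mol for the reverse step of molecule A. C7-N4 of molecule A goes from 1.36 Å in the first minimum to 1.44 Å at the saddle and to 1.36 Å in the second minimum. At the saddle point the total of the bond angles around N4 of molecule A comes to about 330°; it is 358° in the first minimum and 356° in the second minimum. At the saddle point both groups on N4 of molecule A lean toward O1, one on each face of the carbonyl plane. The torsion O1-C7-N4-C2 of molecule A reads 59° at the transition state, against about 165° in the first minimum and about 0° in the second minimum. The dihedral angle O1-C7-N4-C6 of molecule A reads -58° in the transition structure, against about 0° in the first minimum and about -160° in the second minimum. A turn about C3-C7 of molecule A comes with the motion: the departure from flat about C3-C7 of molecule A goes from about 45° in the first minimum to about 0° at the transition state and to about 50° in the second minimum. C7-O1 of molecule A is 1.22 Å in the first minimum, 1.21 Å at the transition state and 1.22 Å in the second minimum. C7-C3 of molecule A is 1.49 Å in the first minimum, 1.47 Å in the transition structure and 1.49 Å in the second minimum. Over to the piperidine, where the methyl group gives the carbonyl carbon no alkene to turn. C9 and C8 of molecule B trade places: C9 is on the side of O12 in the first minimum, C8 in the second minimum. The search lands on a saddle point 16.8 kcal/mol above the start for molecule B. Each molecule has a single located saddle point here, and more may exist. At the saddle point C10-N11 of molecule B comes to 1.44 Å; it is 1.36 Å in the first minimum and 1.36 Å in the second minimum. The end minus the start of molecule B comes to 0.7 kcal/mol, and the two count as level. OrbMol v2 stands in for ωB97M-V with def2-TZVPD. Now set the barriers side by side. Molecule B has the higher barrier, 5.3 kcal/mol above that of molecule A.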